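Start with the groups on the reacting atoms, read straight off the drawing: `C[C:8]#[N+:2][CH-:5]/[C:4](C)=[N:1]/c1cccc(C#N)c1>>C[c:8]1[n:2][cH:5][c:4](C)[n:1]1-c1cccc(C#N)c1`. The step drawn here, read from left to right, is a ring closure of a C-imidoyl nitrile ylide to an imidazole.

C8 carries a methyl group and is triple-bonded to N2. N2 has the formal plus charge and its other neighbour is C5. C5 has the formal minus charge and one hydrogen, and its other neighbour is C4. C4 carries the second methyl group and is double-bonded to N1. N1 bears the aryl group, a phenyl ring with a cyano group meta to the carbon attached to N1. In the reactant these five atoms make an open chain, with C8 at one end and N1 at the other.

C8-N1 is the new bond: it forms between the two chain ends, and a five-membered ring closes. Taking one Kekulé drawing of the imidazole, C8-N2 drops to a double bond. C4-N1 drops to a single bond. C5-C4 rises to a double bond. The formal charges on N2 and C5 are absent from the product, where every atom is neutral as drawn. N1 ends up with three neighbours, C8, C4 and the aryl carbon, while N2 has two, C8 and C5. In the imidazole the two methyl-bearing carbons, C8 and C4, flank N1, and the lone ring hydrogen is on C5.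

A solvent model enters by single points alone, on the geometries optimised in the gas phase; each barrier stands above the reactant at its lowest located minimum; the level is B3LYP-D3(BJ)/def2-SVP throughout, and the kind of energy is electronic. From the gas phase to a conductor-like polarizable continuum model of acetonitrile this step's barrier goes from 1.7 kcal/mol to 2.7 kcal/mol; that makes a shift of +1.0 kcal/mol. Looking at all 64 counted steps of this class, the median shift of the barrier is +0.9 kcal/mol; eight of ten lie between +0.4 kcal/mol and +1.3 kcal/mol; this step belongs to those counted and lies within that span. Turning to a further step of this class, the class's rule gives that step's barrier in the conductor-like model of acetonitrile as the one in the gas phase plus 0.9 kcal/mol; the margin that goes with the estimate is 0.5 kcal/mol, the farthest that the span runs from its median; the margin is on the shift alone, not on how true the continuum model is; more than half of the median shift is margin here (0.5 kcal/mol of 0.9 kcal/mol): the direction carries to a further step, the size much less so. With this step's own numbers the rule reads 1.7 kcal/mol plus 0.9 kcal/mol, or 2.6 kcal/mol, while the conductor-like model of acetonitrile gives 2.7 kcal/mol, so that 0.1 kcal/mol lies between the two, inside the margin; with nothing added the gap would be 1.0 kcal/mol.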